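Let us put the two partners on the board and read what sits where. On the left we have `C[Si](C)(C)[C:4]#[N+:2][O-:5]`: C4 carries a trimethylsilyl group and is bonded to N2, and N2 is bonded to O5. N2 bears the positive formal charge and O5 the negative one. On the right we have `C[C:6](F)=[CH2:3]`: C6 carries a methyl group and a fluorine, and C3 is a methylene end with two hydrogens. So one end of the C3-C6 double bond has both substituents and the other end has none.

The chain C4, N2, O5 has two ends, C4 and O5, and the double bond has two ends, C3 and C6. Two pairings are possible, and each has its name. In both of them two new bonds form, C3-C6 drops to a single bond, C4-N2 drops to a double bond, and a ring of five atoms closes.

On the path called substituted carbon at oxygen, C4-C3 forms and O5-C6 forms. The product is `C[C@@:6]1(F)[CH2:3][C:4]([Si](C)(C)C)=[N:2][O:5]1`, and in its ring C3 stands between C4 and C6, with C6 bonded to O5. On the path called substituted carbon at carbon, C4-C6 forms and O5-C3 forms. The product is `C[C@]1(F)CON=C1[Si](C)(C)C`, and in its ring the carbon with the methyl group and the fluorine is bonded directly to the carbon with the trimethylsilyl group.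

What would one expect from these structures alone? The forecaster reasoned that C4 should be the electrophilic end of the dipole and O5 the nucleophilic end. The forecaster thought that the fluorine and the methyl group would push electron density into the double bond, and that this would make C3 the more nucleophilic end. The forecaster expected that C4 would prefer C3 and that O5 would then bond to C6. The forecaster argued that the trimethylsilyl group on C4 would suffer a penalty next to the methyl group and the fluorine on C6. The forecaster expected that the substituted carbon at oxygen path would have the lower barrier. The forecaster judged that this meeting of groups should be the main term in the gap between the two barriers.

A word on energies first: unless something else is named, an energy here is an electronic energy at ωB97M-V/def2-TZVP on geometries from B3LYP-D3(BJ)/def2-SVP in the gas phase, and a barrier is counted from the separated molecules. The blind forecast that the substituted carbon at oxygen path would have the lower barrier holds: the barrier in electronic energy above the separated molecules at ωB97M-V/def2-TZVP//B3LYP-D3(BJ)/def2-SVP in the gas phase on the substituted carbon at oxygen path, 20.4 kcal/mol, is lower than that on the substituted carbon at carbon path, 26.2 kcal/mol. Now the size of the gap: the blind forecast of 4.0 kcal/mol for the gap by which the substituted carbon at oxygen path would lie below the other, both barriers taken in electronic energy above the separated molecules at ωB97M-V/def2-TZVP//B3LYP-D3(BJ)/def2-SVP in the gas phase, came out 1.8 kcal/mol too small, which counts as a hit.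

Next we walk each path up to its saddle point and ask how far the new bonds have come there. One definition goes on the board: by bond order is meant the Wiberg bond order in the IAO basis, by charge the IAO charge, at B3LYP-D3(BJ)/def2-SVP. We take the pairing with the methylene end on C4 to begin with. C4-C3 stands at 35% of its change in bond order at the transition state of the substituted carbon at oxygen path, and O5-C6 stands at 22% of its change in bond order. Now the other pairing. C4-C6 stands at 40% of its change in bond order at the transition state of the substituted carbon at carbon path, and O5-C3 stands at 32% of its change in bond order. Where do these two saddle points stand on the way from reactants to products? The transition state is early in both paths.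

With both saddle points in view, the barrier in electronic energy above the separated molecules at ωB97M-V/def2-TZVP//B3LYP-D3(BJ)/def2-SVP in the gas phase of the substituted carbon at oxygen path lies 5.8 kcal/mol below that of the substituted carbon at carbon path. The substituted carbon at oxygen path is favoured over the substituted carbon at carbon path, of the paths computed. We can also step back to the method that supplied the geometries: the barrier in electronic energy above the separated molecules at B3LYP-D3(BJ)/def2-SVP in the gas phase on the substituted carbon at oxygen path, 15.6 kcal/mol, is lower than that on the substituted carbon at carbon path, 20.4 kcal/mol.

Now the two ring products. The reaction energy in electronic energy between the separate, relaxed molecules of the two sides at ωB97M-V/def2-TZVP//B3LYP-D3(BJ)/def2-SVP in the gas phase on the substituted carbon at carbon path, -32.0 kcal/mol, is higher than that on the substituted carbon at oxygen path, -42.0 kcal/mol.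

Where do the two saddle points differ in charge? We start at the carbon with the trimethylsilyl group, where the charge on C4 at the transition state of the substituted carbon at carbon path, -0.26 e, and that at the transition state of the substituted carbon at oxygen path, -0.25 e, are about the same. The carbons of the old double bond come next, and here we have a charge of -0.36 e on C3 at the transition state of the substituted carbon at oxygen path and a charge of 0.34 e on C6. The other saddle point has a charge of -0.28 e on C3 at the transition state of the substituted carbon at carbon path and a charge of 0.26 e on C6. At the far end of the chain, the charge on O5 at the transition state of the substituted carbon at oxygen path, -0.34 e, is more negative than that at the transition state of the substituted carbon at carbon path, -0.30 e.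

Does the charge on O5 at the transition state go along with the barrier here?

In this pair the lower barrier in electronic energy above the separated molecules at ωB97M-V/def2-TZVP//B3LYP-D3(BJ)/def2-SVP in the gas phase goes with the more negative charge on O5 at the transition state.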